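In `COC(=O)c1ccc([C:6]2=[CH:3][O:8][C:4]2(C)C)cc1>>COC(=O)c1ccc([C:6]([CH:3]=[O:8])=[C:4](C)C)cc1`, two methyl groups sit on C4, one hydrogen sits on C3, and C6 carries a benzene ring with a methyl ester group in the para position. The reactant holds a four-membered ring. O8 links C3 to C4, and C3 and C6 share the drawn double bond. As drawn, from left to right, this step is a four-electron ring opening of a 2H-oxete. As drawn, O8-C4 breaks, O8-C3 rises to a double bond, C6-C4 rises to a double bond, and C3-C6 drops to a single bond.

How long is O8-C4 at the saddle point? The calculation has O8-C4 measuring 1.50 Å at the reactant end of the path and O8-C4 measuring 2.09 Å at the transition state. By bond order is meant the Wiberg bond order in the IAO basis, by charge the IAO charge, at B3LYP-D3(BJ)/def2-SVP. How far along its way is that bond, and where do the remaining ring bonds stand? O8-C4 has covered 60% of the way to its product bond order at the transition state, with an O8-C4 bond order of 0.40. The remaining ring bonds show an O8-C3 bond order of 1.44, a C6-C4 bond order of 1.14 and a C3-C6 bond order of 1.40. Where between reactant and product does the saddle point lie? This is a central transition state. As for the course of the path, the path runs in one stage.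

Does O8 take up charge as its bond to C4 opens? The optimised structures place O8 with a charge of -0.36 e at the reactant end of the path and then O8 with a charge of -0.45 e at the transition state. At the other end of that bond stand C4 with a charge of 0.26 e at the reactant end of the path, then C4 with a charge of 0.28 e at the transition state.

How high is the climb to this point? Energies are given in electronic energy at PBE0-D3(BJ)/def2-SVP//B3LYP-D3(BJ)/def2-SVP in the gas phase, unless something else is named, and a barrier is counted from the minimum at the reactant end of the path. The calculation yields a barrier of 27.8 kcal/mol in electronic energy above the minimum at the reactant end of the path at PBE0-D3(BJ)/def2-SVP//B3LYP-D3(BJ)/def2-SVP in the gas phase. Where does the step end? It closes with a reaction energy of -14.1 kcal/mol in electronic energy between the minima at the two ends of the path at PBE0-D3(BJ)/def2-SVP//B3LYP-D3(BJ)/def2-SVP in the gas phase.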